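`C/[N+:5]([CH2-:6])=[CH:7]\C#N.COC[C:3]#[CH:4]`

Start with the molecule `[CH2-:6]/[N+:5](C)=[CH:7]/C#N`. Its nitrogen N5 carries a methyl group and joins two carbons: C6, a methylene end with the formal negative charge, and C7, which bears a cyano group and stands double-bonded to N5. The second molecule is a terminal alkyne with a hydrogen on C4 and a substituent on C3. In `[CH:4]#[C:3]COC` that substituent is a methoxymethyl group, in `[CH:4]#[C:3]C(F)(F)F` a trifluoromethyl group. Two bonds form, C7-C3 and C6-C4, N5-C7 goes from a double bond to a single bond, and C3-C4 goes from a triple bond to a double bond in the ring of `COCC1=CCN(C)[C@H]1C#N` or `CN1CC=C(C(F)(F)F)[C@@H]1C#N`. The one change stands on an atom that gains a bond, and in the product the varied group sits on the ring carbon next to the one with the cyano group.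

What should that change do? The forecaster reasoned that the filled orbital of the first molecule would meet the empty orbital of the alkyne. It argued that the trifluoromethyl group should pull that empty orbital down and strengthen the interaction. It thought that the group would polarize the triple bond and make C4 the better target for C6. The forecaster judged that the methoxymethyl group would leave the alkyne close to unactivated. The forecaster expected the trifluoromethyl member to have the lower barrier and guessed a definite size for the gap.

Barriers are counted from the separated molecules; unless something else is named they are given in electronic energy, in the gas phase, at ωB97M-V/def2-TZVP//B3LYP-D3(BJ)/def2-SVP. The blind forecast that the trifluoromethyl member would have the lower barrier holds: the barrier in electronic energy above the separated molecules at ωB97M-V/def2-TZVP//B3LYP-D3(BJ)/def2-SVP in the gas phase for the methoxymethyl member, 0.7 kcal/mol, is higher than that for the trifluoromethyl member, -1.7 kcal/mol. Now the size of the gap: the blind forecast of 6.0 kcal/mol for the gap by which the trifluoromethyl member would lie below the other, both barriers taken in electronic energy above the separated molecules at ωB97M-V/def2-TZVP//B3LYP-D3(BJ)/def2-SVP in the gas phase, came out 3.6 kcal/mol too large.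

What does the swap on C3 do to the barrier in the calculation? The barrier in electronic energy above the separated molecules at ωB97M-V/def2-TZVP//B3LYP-D3(BJ)/def2-SVP in the gas phase of the methoxymethyl member lies 2.4 kcal/mol above that of the trifluoromethyl member. The barrier in electronic energy above the separated molecules at B3LYP-D3(BJ)/def2-SVP in the gas phase for the trifluoromethyl member, -4.2 kcal/mol, is lower than that for the methoxymethyl member, -1.9 kcal/mol.

How far have the bonds come at the transition state of each member? By bond order is meant the Wiberg bond order in the IAO basis, by charge the IAO charge, at B3LYP-D3(BJ)/def2-SVP. The transition state is early in both members. The varied group sits on C3. The bonds to ask about are then C7-C3 and C6-C4. The mean share of their change in bond order that the two forming bonds have made at the transition state of the trifluoromethyl member, 15%, is smaller than that at the transition state of the methoxymethyl member, 21%. Bond by bond, at the transition state of the trifluoromethyl member, C6-C4 and C7-C3 are about equally far along.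

Next come the atoms of the first molecule and the balance of the two bonds. The two members are about the same in the charge on C7, the charge on C6 and the synchronicity, all at the transition state.

Where does the step end? For the two ring products the calculation finds that the reaction energy in electronic energy between the separate, relaxed molecules of the two sides at ωB97M-V/def2-TZVP//B3LYP-D3(BJ)/def2-SVP in the gas phase for the methoxymethyl member, -79.7 kcal/mol, is higher than that for the trifluoromethyl member, -83.4 kcal/mol.

That leaves the two alkyne carbons. C3 carries the varied group, and in the calculation the charge on C3 at the transition state of the trifluoromethyl member, -0.12 e, is more negative than that at the transition state of the methoxymethyl member, -0.07 e. C4 carries the hydrogen, and here the charge on C4 at the transition state of the trifluoromethyl member, -0.19 e, is more positive than that at the transition state of the methoxymethyl member, -0.26 e.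

Does the charge on C4 at the transition state go along with the barrier in this pair?

In this pair the lower barrier in electronic energy above the separated molecules at ωB97M-V/def2-TZVP//B3LYP-D3(BJ)/def2-SVP in the gas phase goes with the less negative charge on C4 at the transition state.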